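A: Which bonds change in this step, and what sits at the reacting atoms?

B: Read the groups off the drawing, `C[N+:3](=[CH2:5])[C-:10](C1CC1)[CH:2]=[C:1](C)[CH3:4]>>C[N:3]([CH3:5])/[C:10](C1CC1)=[CH:2]\[C:1](C)=[CH2:4]`: C1 bears C4 and a second methyl group, C10 bears a cyclopropyl group, and N3 bears a methyl group and C5.

The step drawn here, read from left to right, is a [1,6] shift of hydrogen from a methyl group, cis to the dipole on the far carbon of the vinyl group, to the methylene end of a vinyl azomethine ylide, giving an N-methyl-1-aminodiene.

On the left stands the azomethine ylide. N3 carries the formal plus charge and a double bond to the methylene carbon C5. C10, its neighbour, carries the formal minus charge and a single bond to C2, and C2 is double-bonded to C1. H4 passes from C4 to C5: H4-C5 forms and H4-C4 breaks. On the right stands the diene, with no formal charge on any atom. C5 is now a methyl group, and N3 bears two methyl groups and C10. N3-C5 drops to a single bond. C4-C1 rises to a double bond, with C4 as a methylene end. C2-C10 rises to a double bond as well, and C1-C2 drops to a single bond, the link between the two double bonds of the diene. As drawn, N3 and C1 stand cis across C2-C10, and the cyclopropyl group stands on C10 across from C1.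

The geometries come from B3LYP-D3(BJ)/def2-SVP and stay the same at both levels; the comparison is of electronic energies in the gas phase; by reaction energy is meant the difference between the reactant and the product, each at its lowest located minimum.

The reaction energy of this step is -22.7 kcal/mol at M06-2X/def2-TZVP, -24.7 kcal/mol at ωB97M-V/def2-TZVP; the shift is -2.0 kcal/mol.

Among the 127 steps counted for this class, the shift has its median at -1.7 kcal/mol; -2.6 kcal/mol to -1.0 kcal/mol holds eight of ten; this step, one of those counted, lies inside that span.

As to a further step of the class, the reaction energy at ωB97M-V/def2-TZVP is estimated as the one at M06-2X/def2-TZVP less 1.7 kcal/mol, give or take 0.9 kcal/mol (how far that span reaches from its median); it is the shift's spread that the margin measures: how near either level comes to the true value is another matter; 0.9 kcal/mol of margin on a median of 1.7 kcal/mol is more than half: what carries to a further step is the direction of the shift more than its size.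

Applied to this step, the rule turns -22.7 kcal/mol into -24.4 kcal/mol (less 1.7 kcal/mol); the value computed at ωB97M-V/def2-TZVP is -24.7 kcal/mol; the difference, 0.3 kcal/mol, is inside the margin; if the 1.7 kcal/mol is left out, the gap comes to 2.0 kcal/mol.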